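`c1ccc([N-:6][N+:1]#[CH:8])cc1.C[CH:4]=[CH2:5]`

What is the barrier of this step, and how far does its number depend on the kind of energy and on the level of theory? The bonds change in a ring of five atoms, C8, N1, N6, C5 and C4, in the reaction `c1ccc([N-:6][N+:1]#[CH:8])cc1.C[CH:4]=[CH2:5]>>C[C@H:4]1[CH:8]=[N:1][N:6](c2ccccc2)[CH2:5]1`. As drawn, from left to right, this step is a 1,3-dipolar cycloaddition of a nitrile imine to an alkene. The first molecule, `[CH:8]#[N+:1][N-:6]c1ccccc1`, supplies the chain C8, N1, N6, with a formal positive charge on N1, a formal negative charge on N6 and a phenyl group on N6. The second, `[CH2:5]=[CH:4]C`, supplies C4 and C5, with a methyl group on C4. C8-C4 forms and N6-C5 forms, two bonds in all, and these close the ring. C4-C5 drops to a single bond. C8-N1 is drawn triple on the left and double on the right.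

How high does the saddle point stand above the two separated molecules? What does each term beyond the bare electronic energy do to that figure, and what does each other level of theory give on the same geometries?

To start, the level here is ωB97M-V/def2-TZVP//B3LYP-D3(BJ)/def2-SVP in the gas phase and the kind of energy electronic energy, save where another is named; a barrier is measured from the separated molecules. On this footing the calculation gives a barrier above the separated molecules, in electronic energy at ωB97M-V/def2-TZVP//B3LYP-D3(BJ)/def2-SVP in the gas phase that comes to 8.2 kcal/mol. Zero-point energy is the first term to bring in, and with it the computed figure is a barrier above the separated molecules, in electronic energy with zero-point energy at ωB97M-V/def2-TZVP//B3LYP-D3(BJ)/def2-SVP in the gas phase that comes to 9.3 kcal/mol. At B3LYP-D3(BJ)/def2-SVP in the gas phase, electronic energy with zero-point energy in place of electronic energy raises the barrier, counted from the separated molecules, by 1.1 kcal/mol. Enthalpy is the next kind of energy, for which the calculation arrives at a barrier above the separated molecules, in enthalpy at ωB97M-V/def2-TZVP//B3LYP-D3(BJ)/def2-SVP in the gas phase that comes to 8.8 kcal/mol. At B3LYP-D3(BJ)/def2-SVP in the gas phase, enthalpy in place of electronic energy moves the barrier, counted from the separated molecules, by 0.6 kcal/mol, which counts as about the same.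

Free energy comes in four versions here, from two treatments of the vibrations and two standard states. The harmonic treatment brings a barrier above the separated molecules, in free energy (harmonic, 1 atm) at ωB97M-V/def2-TZVP//B3LYP-D3(BJ)/def2-SVP in the gas phase that comes to 20.9 kcal/mol. At B3LYP-D3(BJ)/def2-SVP in the gas phase, free energy (harmonic, 1 atm) in place of electronic energy raises the barrier, counted from the separated molecules, by 12.7 kcal/mol. The treatment of low modes after Grimme gives each vibration an entropy between that of a harmonic oscillator and that of a free rotor, closer to the rotor the softer the vibration, while zero-point energy and enthalpy stay harmonic. Applied to this saddle point and its separated molecules, that treatment brings a barrier above the separated molecules, in free energy (low modes after Grimme, 1 atm) at ωB97M-V/def2-TZVP//B3LYP-D3(BJ)/def2-SVP in the gas phase that comes to 21.8 kcal/mol. The standard state is the remaining choice. Harmonic vibrations with the molar standard state give a barrier above the separated molecules, in free energy (harmonic, 1 M) at ωB97M-V/def2-TZVP//B3LYP-D3(BJ)/def2-SVP in the gas phase that comes to 19.0 kcal/mol. The low modes after Grimme with the same standard state give a barrier above the separated molecules, in free energy (low modes after Grimme, 1 M) at ωB97M-V/def2-TZVP//B3LYP-D3(BJ)/def2-SVP in the gas phase that comes to 19.9 kcal/mol. At B3LYP-D3(BJ)/def2-SVP in the gas phase, free energy (low modes after Grimme, 1 M) in place of electronic energy raises the barrier, counted from the separated molecules, by 11.7 kcal/mol.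

The level of theory is the second question, and here the geometries stay fixed while the method that supplies the energy changes. The barrier in electronic energy above the separated molecules in the gas phase, always with the saddle point and the minima on both sides as optimised at B3LYP-D3(BJ)/def2-SVP, comes to 4.6 kcal/mol at B3LYP-D3(BJ)/def2-SVP, 7.5 kcal/mol at M06-2X/6-311+G(d,p), 9.5 kcal/mol at ωB97X-D/def2-TZVP and 8.2 kcal/mol at ωB97M-V/def2-TZVP. Two of these can be set against the method that made the geometries. Set against B3LYP-D3(BJ)/def2-SVP, M06-2X/6-311+G(d,p)//B3LYP-D3(BJ)/def2-SVP raises the barrier, counted from the separated molecules, by 2.9 kcal/mol, both in electronic energy in the gas phase. Set against B3LYP-D3(BJ)/def2-SVP, ωB97X-D/def2-TZVP//B3LYP-D3(BJ)/def2-SVP raises the barrier, counted from the separated molecules, by 4.9 kcal/mol, both in electronic energy in the gas phase.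

The step ends at `C[C@H:4]1[CH:8]=[N:1][N:6](c2ccccc2)[CH2:5]1`, a ring of five atoms with the methyl group on C4, the phenyl group on N6 and a double bond between C8 and N1. The calculation reaches a reaction energy between the minima at the two ends of the path, in electronic energy at B3LYP-D3(BJ)/def2-SVP in the gas phase that comes to -59.2 kcal/mol. The step has a reaction energy between the minima at the two ends of the path, in electronic energy at ωB97M-V/def2-TZVP//B3LYP-D3(BJ)/def2-SVP in the gas phase that comes to -64.4 kcal/mol.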